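Let us begin with what the forecaster could see, and what not. It could see the drawn reactant `CC1N[CH:2](O)[C:4]1(N)[OH:3]` and the drawn product `CC(N[CH2:2]O)[C:4](N)=[O:3]`, the list of bonds that change, and the method. It saw no number at all.

What do you read off the drawings yourself? The reactant is a ring of four atoms, three carbons and one nitrogen. C2 and C4 are neighbours in that ring. C2 bears a hydroxyl group; C4 bears an amino group and the hydroxyl group made of O3 and H3. In the product the ring is open. C2-C4 breaks, O3-H3 breaks, C2-H3 forms, and C4-O3 rises to a double bond. The four reacting atoms C2, C4, O3 and H3 form a ring of four at the transition state.

How did the forecaster reason toward a barrier? The forecaster reasoned that opening the small ring should help the step. It thought that the new amide carbonyl next to the amino group would help as well. Against this, the forecaster argued that a hydrogen shift within four centres would have a poor geometry, with the hydrogen expected to move between two atoms that are being pushed apart. Weighing the two sides, the forecaster expected a barrier somewhat under what it thought typical of unassisted shifts of this kind.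

And the look of the transition state? The forecaster reasoned that the gain on the product side and the opening ring would balance into a central saddle point. It pictured C2-C4 stretched beyond a single bond, and it pictured H3 about equally shared between O3 and C2.

Now the geometry, since structure comes before energy. The calculation gives a saddle point with C2-H3 at 1.83 Å and O3-H3 at 1.03 Å and C2-C4 at 2.49 Å at the transition state. So H3 sits nearer to O3 at this saddle point than the forecaster's picture of about equal sharing had it. How far has each bond changed there? One note on terms: bond orders are Wiberg bond orders in the IAO basis and charges are IAO charges, at B3LYP-D3(BJ)/def2-SVP on the data set's geometries. The calculation gives C2-C4 with a bond order of 0.23 at the transition state and C2-H3 with a bond order of 0.19. On the share of each: C2-C4 has made 75% of its change in bond order, and C2-H3 has made 20% of its change in bond order. For the bond from oxygen to hydrogen, O3-H3 has made 28% of its change in bond order. Set side by side, C2-C4 is further along than C2-H3 at the transition state, and at the transition state, C2-C4 is further along than O3-H3. Over all three, the three forming and breaking bonds have made 41% of their change in bond order on average at the transition state. Where does the charge sit? The calculation gives C2 with a charge of -0.19 e and C4 with a charge of 0.40 e.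

You now need energies, and a convention for them: what follows is electronic energy at B3LYP-D3/TZVP in the gas phase wherever nothing else is named, with each barrier counted from the reactant as the data set optimised it on its own. The RGD1 data set reports no path followed from this saddle point at a DFT level; it assigned the saddle point to this reaction with a trained classifier; the energies, at B3LYP-D3/TZVP, are the set's own, and the bond orders and charges are ours, at B3LYP-D3(BJ)/def2-SVP on the set's geometries. How high is the climb? The calculation gives a barrier in electronic energy at B3LYP-D3/TZVP in the gas phase (above the reactant as the data set optimised it on its own) that comes to 55.2 kcal/mol. For the two sides it gives a reaction energy in electronic energy at B3LYP-D3/TZVP in the gas phase (between the molecules of the two sides, each as the data set optimised it on its own) that comes to -33.5 kcal/mol. The way back has a reverse barrier in electronic energy at B3LYP-D3/TZVP in the gas phase (above the product as the data set optimised it on its own) that comes to 88.8 kcal/mol.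

Now go through the items one at a time. On the barrier: the blind forecast of 38.0 kcal/mol for the barrier in electronic energy at B3LYP-D3/TZVP in the gas phase (above the reactant as the data set optimised it on its own) was 17.2 kcal/mol too low. On the new bond to hydrogen: the blind forecast of 1.45 Å for C2-H3 at the transition state was 0.38 Å too short. On the ring bond: the forecast of 2.10 Å for C2-C4 was 0.39 Å too short. On the place of the saddle point: the blind forecast that the transition state would be central holds: the transition state is central.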